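The question is which bonds change in the step `C[C:6](=O)[N:8](C)/[C:7](C)=[N:9]/C(F)F>>C[C:6](=O)[N:9](C(F)F)/[C:7](C)=[N:8]/C` and how high its barrier is.

C6 is the carbonyl carbon of an acetyl group, and in the reactant it is bonded to N8. N8 also carries a methyl group and a single bond to C7, so it has three carbon neighbours. C7 bears a methyl group of its own and a double bond to N9. N9 has two neighbours, C7 and the carbon of the difluoromethyl group, and it keeps a lone pair. One carbon, C7, thus links the two nitrogens, and the acetyl group stands on the nitrogen that is singly bonded to C7.

The product `C/[N:8]=[C:7](\C)[N:9]([C:6](C)=O)C(F)F` has the same atoms in a new arrangement. Its acetyl group stands on N9, next to the difluoromethyl group, and its N8 has the methyl group and a double bond to C7. C7 still bears its methyl group. Reading the two drawings side by side, the acetyl group passes from N8 to N9, and the double bond passes from the pair C7 and N9 to the pair C7 and N8.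

Bond by bond, C6-N9 forms and C6-N8 breaks. N8-C7 rises to a double bond and C7-N9 drops to a single bond. Everything else is drawn alike on both sides: the carbon-oxygen double bond of the acetyl group, the three methyl groups and the difluoromethyl group. Neither structure has a formal charge, and no hydrogen changes its atom. C6 is the one atom that changes its nitrogen partner, and C7 keeps both of its nitrogens throughout.

Each number in a solvent rests on single points at the gas-phase geometries, in electronic energy at B3LYP-D3(BJ)/def2-SVP, and is set against the gas phase; the barrier is counted from the minimum at the reactant end of the path; up to 0.5 kcal/mol counts as about the same. The calculation finds for the acetyl shift from N8 to N9 a barrier of 28.9 kcal/mol in the gas phase. In the conductor-like model acetonitrile lowers the barrier by 2.5 kcal/mol and toluene lowers it by 1.4 kcal/mol. In SMD acetonitrile lowers the barrier by 2.5 kcal/mol and toluene lowers it by 1.5 kcal/mol. Which of the two continuum models is used, the conductor-like one or SMD, moves the barrier by no more than 0.5 kcal/mol for either solvent. By charge is meant the IAO charge. The labelled atoms are the carbonyl carbon C6, the carbon C7 between the nitrogens, and the two nitrogens N8 and N9, and at them C6-N9 forms, C6-N8 breaks, N8-C7 rises to a double bond and C7-N9 drops to a single bond. The labelled atoms bear about as much charge, whatever its sign, at the transition state as at the reactant end of the path. In every 100 steps computed alike whose labelled atoms bear about as much charge, signs aside, at the transition state, acetonitrile in the conductor-like model lowers the barrier in 51, raises it in 16 and leaves it about the same in 33: this step belongs to the 51 with the lower barrier; in SMD acetonitrile lowers this step's barrier.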